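`CC[N:5]=[N+:8]=[N-:6].FC(F)(F)OC[C:1]#[CH:7]>>CC[n:5]1[n:8][n:6][c:1](COC(F)(F)F)[cH:7]1`

`CC[N:5]=[N+:8]=[N-:6].c1ccc(C[C:1]#[CH:7])nc1>>CC[n:5]1[n:8][n:6][c:1](Cc2ccccn2)[cH:7]1`

Taken from left to right as drawn, the one reaction is a 1,3-dipolar cycloaddition of an azide to an alkyne and so is the other.

The trifluoromethoxy member and the 2-pyridyl member share one left-hand molecule, ethyl azide, a chain in which the ethyl group stands on N5, N5 is joined to N8 and N8 to the terminal N6, with a formal positive charge on N8 and a formal negative charge on N6. The other left-hand molecule in each is a terminal alkyne: C7 carries hydrogen, C1 carries a methylene carbon, and C7 and C1 are joined by a triple bond. The right-hand side of each is one molecule, a triazole with a five-membered ring of N5, N8, N6, C1 and C7. Two bonds are new there, N5-C7 and N6-C1. The triple bond is gone, C7 and C1 being ring neighbours, and the formal charges of the azide are gone as well. The one group that differs stands on the methylene carbon. In the trifluoromethoxy member that carbon bears the oxygen of the trifluoromethoxy group; in the 2-pyridyl member it bears a pyridine ring, through the ring carbon next to the ring nitrogen. On both sides of each reaction the methylene carbon is bonded to C1, which places the changed group one atom away from C1, on none of the atoms whose bonds change.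

Lower means more negative or less positive, and a lower member is named only where the two differ by more than 1.0 kcal/mol; structures are not part of the comparison: reactants and products are those optimised at B3LYP-D3(BJ)/def2-SVP for both levels; one definition serves both members: right-hand side less left-hand side, taken between the separate, relaxed molecules of the two sides; the four reaction energies are electronic energies, computed for the gas phase. At B3LYP-D3(BJ)/def2-SVP the trifluoromethoxy member shows a reaction energy of -78.8 kcal/mol, the 2-pyridyl member one of -76.1 kcal/mol: the trifluoromethoxy member is lower in reaction energy by 2.7 kcal/mol. The trifluoromethoxy member has a reaction energy of -78.7 kcal/mol at ωB97M-V/def2-TZVP, the 2-pyridyl member one of -75.8 kcal/mol; the trifluoromethoxy member's reaction energy is the lower of the two, by 2.9 kcal/mol. On paper, the 2-pyridyl member's reaction forwards and the trifluoromethoxy member's backwards add up to an exchange, whose energy is the 2-pyridyl member's reaction energy less the trifluoromethoxy member's. The step from B3LYP-D3(BJ)/def2-SVP to ωB97M-V/def2-TZVP changes the reaction energy of the trifluoromethoxy member by +0.1 kcal/mol and that of the 2-pyridyl member by +0.3 kcal/mol; that takes the difference from +2.7 kcal/mol to +2.9 kcal/mol: a change of 0.2 kcal/mol. In this class, where 420 pairs of 327 reactions are counted, the median sizes are 0.6 kcal/mol for the shift of a reaction energy and 0.4 kcal/mol for the change of a difference; in eight pairs out of ten the change stays at 0.8 kcal/mol or less; a lower member is named at B3LYP-D3(BJ)/def2-SVP in 264 pairs; at ωB97M-V/def2-TZVP that member stays lower in 237, gives way in none, and the call is too close in 27; that count includes this pair. In the case of one more pair from this class, estimate the difference at ωB97M-V/def2-TZVP by the one at B3LYP-D3(BJ)/def2-SVP; eight times out of ten the two lie within 0.8 kcal/mol; in 237 of the 264 ranked pairs the lower member stays the same; one reaction energy alone shifts by 0.6 kcal/mol in the median, more than the 0.4 kcal/mol of a difference but short of double; what is measured is the change of level, not the error of either level. Held against that rule, this pair's difference changes by 0.2 kcal/mol, within the rule's 0.8 kcal/mol; and the trifluoromethoxy member keeps the lower reaction energy from B3LYP-D3(BJ)/def2-SVP to ωB97M-V/def2-TZVP.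

How often such an estimate holds was counted on some computed cases of the class; for further cases it may hold less often.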